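We start at the reactant end of the path and write the two molecules side by side on the board: `Fc1ccc([N:6]=[N+:7]=[N-:3])cc1` and `CS[C:5]#[C:2]C`. Across the arrow stands `CS[c:5]1[n:6](-c2ccc(F)cc2)[n:7][n:3][c:2]1C`. The step drawn here, read from left to right, is a 1,3-dipolar cycloaddition of an azide to an alkyne.

Let us take the azide atom by atom. It is a chain of three nitrogens. N6 carries the fluorophenyl ring, N7 stands in the middle of the chain with the formal positive charge, and N3 is the terminal atom with the formal negative charge. The fluorine sits on the ring carbon opposite the one bonded to N6. In the alkyne, C5 and C2 share the triple bond. C5 carries a sulfur atom with a methyl group on it, and C2 carries a methyl group of its own.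

Now we compare the two sides of the arrow. Every atom on the left stands on the right, and no bond is drawn as breaking. The labels pair N6 with C5 and N3 with C2, and those are the two bonds that form: N6-C5 and N3-C2. On the right, N6 is bonded to N7, C5 and the fluorophenyl ring, and N3 is bonded to N7 and C2. C5-C2 is drawn triple on the left and sits in the ring on the right. The product holds a five-membered ring of three nitrogens and two carbons.

We need two conventions on the board. Unless something else is named, an energy here is an electronic energy at B3LYP-D3(BJ)/def2-SVP in the gas phase, and a barrier is counted from the complex of the two partners. By bond order is meant the Wiberg bond order in the IAO basis.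

Our eyes stay on two pairs of atoms along the path, N6 with C5 and N3 with C2. At 1% of the stretch of the path in which the bonds change the electronic energy at B3LYP-D3(BJ)/def2-SVP in the gas phase is 14.2 kcal/mol above the complex of the two partners, with N6-C5 at 2.51 Å (bond order 0.06), N3-C2 at 2.49 Å (0.07).

Where does the transition state lie? The transition state comes at 29% of the stretch of the path in which the bonds change. We look again at N6 with C5 and at N3 with C2 there. At 29% of the stretch of the path in which the bonds change the electronic energy at B3LYP-D3(BJ)/def2-SVP in the gas phase is 21.0 kcal/mol above the complex of the two partners, with N6-C5 at 2.27 Å (bond order 0.24), N3-C2 at 2.09 Å (0.33).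

How high is the barrier? The calculation gives a barrier in electronic energy above the complex of the two partners at B3LYP-D3(BJ)/def2-SVP in the gas phase that comes to 21.0 kcal/mol, and next to it stands a barrier in electronic energy above the complex of the two partners at ωB97M-V/def2-TZVP//B3LYP-D3(BJ)/def2-SVP in the gas phase that comes to 25.3 kcal/mol.

How far have the bond changes come at the transition state? Judged by how far the bond changes have come at the transition state, 22% on average (under 40% early, over 60% late), the transition state is early; the per cent of the stretch says where it lies on the way, which is another measure. The path has a single stage.

We pass the transition state and stay with the same four atoms, N6, C5, N3 and C2. At 99% of the stretch of the path in which the bonds change the electronic energy at B3LYP-D3(BJ)/def2-SVP in the gas phase is 38.6 kcal/mol below the complex of the two partners, with N6-C5 at 1.48 Å (bond order 1.12), N3-C2 at 1.38 Å (1.25). The point at 99% of that stretch is not the path's end: its energy stands 24.4 kcal/mol above the minimum at the product end of the path. Our last entry on the board is a reaction energy of -63.0 kcal/mol in electronic energy between the minima at the two ends of the path at B3LYP-D3(BJ)/def2-SVP in the gas phase.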